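`CC(=O)[C:8]#[N+:7][O-:5].CN(C)C(=O)[C:1]#[N:6]`

An acetyl group sits on C8 and a dimethylamide group on C1, the two carbons that react in `CC(=O)[C:8]#[N+:7][O-:5].CN(C)C(=O)[C:1]#[N:6]>>CC(=O)[c:8]1[n:7][o:5][c:1](C(=O)N(C)C)[n:6]1`. The step drawn here, read from left to right, is a 1,3-dipolar cycloaddition of a nitrile oxide to a cyano group. The nitrile oxide `CC(=O)[C:8]#[N+:7][O-:5]` offers a chain of three reacting atoms: C8 is triple-bonded to N7, N7 carries a positive formal charge, and O5, bonded to N7, carries a negative one. The other neighbour of C8 is the ketone carbonyl carbon of the acetyl group. In the cyano compound `CN(C)C(=O)[C:1]#[N:6]`, C1 is triple-bonded to N6 and single-bonded to the amide carbonyl carbon, whose nitrogen bears two methyl groups. N6 has no other neighbour. Two new bonds lead to `CC(=O)[c:8]1[n:7][o:5][c:1](C(=O)N(C)C)[n:6]1`: C8-N6 forms between the carbon end of the nitrile oxide and the nitrogen of the cyano group, and O5-C1 forms between the oxygen end and the cyano carbon. C8-N7 and N6-C1 each drop to a double bond in the Kekulé drawing of the product. That product is a neutral oxadiazole with a ring of five atoms, and the formal charges on N7 and O5 are gone. The level is B3LYP-D3(BJ)/def2-SVP throughout, and the kind of energy is electronic; as its zero a barrier has the separated molecules; nothing was optimised in a solvent model: the gas-phase geometries are kept, and the energy in such a model is computed on them as they are. For this step a barrier of 6.8 kcal/mol in the gas phase stands beside one of 8.7 kcal/mol in a conductor-like polarizable continuum model of toluene; that makes a shift of +1.9 kcal/mol. Across the 66 steps counted in this class, the barrier shifts by a median of +2.0 kcal/mol, in eight of ten steps by +1.4 kcal/mol to +2.7 kcal/mol; this step belongs to those counted and lies within that span. Turning to a further step of this class, its barrier in the gas phase plus 2.0 kcal/mol stands for the one in the conductor-like model of toluene, plus or minus 0.7 kcal/mol, the farthest that the span runs from its median; the margin is as wide as the shift scatters in the class and says nothing of a model's accuracy. With this step's own numbers the rule reads 6.8 kcal/mol plus 2.0 kcal/mol, or 8.8 kcal/mol, beside 8.7 kcal/mol computed in the conductor-like model of toluene, and that leaves 0.1 kcal/mol, inside the margin; without the 2.0 kcal/mol of the rule the gap is 1.9 kcal/mol.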